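Notes to self on the ring contraction `C=[C:9]1C[CH:2]=[C:4](O)[C:7]1=[O:3]>>C=[C:9]1C[CH:2]1[C:4](O)=[C:7]=[O:3]`. What the forecaster could see: the two drawn structures, the list of bonds that change, the method and the medium. What it could not see: any energy, any length, any bond order from the calculation.

Reading the structures myself. The reactant `C=[C:9]1C[CH:2]=[C:4](O)[C:7]1=[O:3]` is a five-membered ring. C9 carries the exocyclic methylene group and is bonded to the carbonyl carbon C7. C7 is bonded to C4, which bears the hydroxyl group, and C4 is double-bonded to C2. A ring methylene links C2 back to C9. In the product `C=[C:9]1C[CH:2]1[C:4](O)=[C:7]=[O:3]` there is a three-membered ring made of C9, that ring methylene and C2. The rest hangs off C2 as a side chain, with C4 still carrying the hydroxyl group and C7 now cumulated between C4 and O3. So C9-C2 forms and C7-C9 breaks. C7-C4 rises to a double bond, and C4-C2 drops to a single bond. In short, C9 moves from one end of the C2, C4, C7 chain to the other end.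

Now the forecast, kept brief. The forecaster reasoned that the product should lie well above the reactant in energy. It argued that a conjugated ring ketone would be traded for a small ring with a cumulated side chain, so that conjugation would be given up. The forecaster concluded that the transition state should therefore look like the product and come late on the path. It expected the new C9-C2 contact to be fairly short there and the old C7-C9 bond to be substantially stretched. For the barrier, the forecaster pictured a concerted carbon shift across the three-carbon chain. It thought the hydroxyl group would help only by stabilising the developing cumulated unit, a premise that is probably mistaken, since a hydroxyl group on a ketene usually destabilises it. On top of the cost of the shift, the forecaster assumed an extra cost from closing the three-membered ring, so the activation energy should be large.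

On to the calculation, geometry before energy. At the saddle point four of the five labelled atoms form a ring, and O3 sits outside it. The optimised saddle point has C9-C2 at 1.59 Å at the transition state, to be set beside C9-C2 at 1.47 Å at the product end of the path. For this forming bond, the blind forecast of 1.95 Å for C9-C2 at the transition state was 0.36 Å too long. The bond that is given up starts as C7-C9 at 1.49 Å at the reactant end of the path, and the saddle point shows C7-C9 at 1.89 Å at the transition state. The forecast of 2.25 Å for C7-C9 was 0.36 Å too long.

Next question: how far have the two bonds come in terms of bond order? A convention to note down: charges are IAO charges and bond orders are Wiberg bond orders in the IAO basis, at B3LYP-D3(BJ)/def2-SVP. In the calculation, C9-C2 has covered 76% of the way to its product bond order at the transition state, and C7-C9 has covered 54% of the way to its product bond order. As for the sequence, along the path C7-C9 lags behind C9-C2. The bonds that only change order show up as C7-C4 with a bond order of 1.34 at the transition state and C4-C2 with a bond order of 1.12. The average is worth keeping too: the two forming and breaking bonds have made 65% of their change in bond order on average. The path runs in one stage. Concerning where the saddle point lies on the path, the blind forecast that the transition state would be late holds: the saddle point is late.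

Finally the energies. Convention, written down once: what follows is electronic energy at ωB97M-V/def2-TZVP on geometries from B3LYP-D3(BJ)/def2-SVP in the gas phase wherever nothing else is named, with each barrier counted from the minimum at the reactant end of the path. The two ends of the path are separated by a reaction energy in electronic energy between the minima at the two ends of the path at ωB97M-V/def2-TZVP//B3LYP-D3(BJ)/def2-SVP in the gas phase that comes to 58.4 kcal/mol. The climb to the saddle point comes out as a barrier of 92.5 kcal/mol in electronic energy above the minimum at the reactant end of the path at ωB97M-V/def2-TZVP//B3LYP-D3(BJ)/def2-SVP in the gas phase. Set against that number, the blind forecast of 55.0 kcal/mol for the barrier in electronic energy above the minimum at the reactant end of the path at ωB97M-V/def2-TZVP//B3LYP-D3(BJ)/def2-SVP in the gas phase was 37.5 kcal/mol too low.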